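Across `CCC(=O)[C@H:5]([CH:1]=[CH2:2])[N+:8](C)(C)[O-:3]>>CCC(=O)/[CH:5]=[CH:1]/[CH2:2][O:3][N:8](C)C`, C2-O3 has to be made and C5-N8 has to be broken. The step drawn here, read from left to right, is a [2,3]-Meisenheimer rearrangement of an allylic amine oxide. The reactant `[CH2:2]=[CH:1][C@@H:5](C(=O)CC)[N+:8](C)(C)[O-:3]` is an open-chain amine oxide: N8 carries two methyl groups and the formal positive charge, and O3, bonded to N8, carries the formal negative charge. N8 is also bonded to C5, a stereocentre. Besides N8, C5 bears one hydrogen, a propanoyl group through its carbonyl carbon, and a vinyl group through C1, with C2 as the methylene end of that vinyl group. New in the product `CCC(=O)/[CH:5]=[CH:1]/[CH2:2][O:3][N:8](C)C` is the C2-O3 bond, and C2 is now a methylene carbon bearing O3. C1-C5 rises to a double bond, drawn trans, and C2-C1 drops to a single bond. C5 now bears one hydrogen and the carbonyl carbon and is no longer a stereocentre, while N8, now neutral, bears O3 and the two methyl groups. Barriers from the reactant at its lowest located minimum, in electronic energy, in the gas phase, on geometries optimised at B3LYP-D3(BJ)/def2-SVP. 8.7 kcal/mol at B3LYP/def2-SVP, 8.8 kcal/mol at B3LYP-D3(BJ)/def2-SVP: this step's barrier moves by +0.1 kcal/mol between the two. Computed alike, 91 steps of its class show a median move of -0.5 kcal/mol; the middle eight tenths reach from -1.2 kcal/mol to +0.2 kcal/mol: this step lies inside that span. At -0.5 kcal/mol the class's median move adds little, so the allowance matters most; take the barrier at B3LYP/def2-SVP of a next step computed alike and add the median of its class; the barrier at B3LYP-D3(BJ)/def2-SVP should lie within 0.7 kcal/mol of that: in the class itself that held for eight of ten or more of the steps. By themselves this step's two barriers differ by 0.1 kcal/mol; the class's median added gives a sum of 8.2 kcal/mol, 0.6 kcal/mol away: within the allowance; for this one step adding the median widens the miss. This step is itself among the 91 steps counted. This step's barrier is better taken from ωB97M-V/def2-TZVP, which on the same geometries gives 18.3 kcal/mol.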